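Which bonds are made and which are broken in `C[C:8](C)=[C:5]=O.C[C:6]#[C:2]c1ccco1>>C[C:8]1(C)[C:5](=O)[C:2](c2ccco2)=[C:6]1C`?

As drawn, from left to right, this step is a [2+2] cycloaddition of a ketene with an alkyne to a cyclobutenone.

Let us take it atom by atom. Two bonds form, C8-C6 and C5-C2, and each joins a carbon of one molecule to a carbon of the other. No bond breaks outright between two atoms: C8-C5 drops to a single bond, and C2-C6, a triple bond on the left, is a double bond on the right.

On the left stand two molecules. The ketene `C[C:8](C)=[C:5]=O` has a chain of C8, C5 and oxygen joined by two double bonds, with two methyl groups on C8. The alkyne `C[C:6]#[C:2]c1ccco1` has a methyl group on C6 and a furan ring on C2, attached through the ring carbon next to the ring oxygen.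

On the right stands one molecule, the cyclobutenone `C[C:6]1=[C:2](c2ccco2)[C:5](=O)[C:8]1(C)C`, and every atom of both partners is found again in it, with nothing split off. Its four-membered ring runs C8, C5, C2, C6 and back to C8. C5, the carbonyl carbon of the ring, now has C2 as a neighbour, which places the furan ring next to the carbonyl, and the methyl group on C6 stands next to the carbon with two methyl groups, C8.

The two reaction energies told here are taken between the separate, relaxed molecules of the two sides, as the product side's energy less the reactant side's; in this class two molecules become one; the geometries, the harmonic frequencies and the energies all come from one level, B3LYP-D3(BJ)/def2-SVP in the gas phase; each species counts as an ideal gas at 1 atm, 298.15 K. This step's reaction energy is -49.5 kcal/mol in electronic energy and -32.0 kcal/mol in free energy: a correction of +17.5 kcal/mol. +14.9 kcal/mol is the entropy term by itself: two freely moving molecules have become one, which trades translation and rotation for vibration; the rest of the correction, +2.6 kcal/mol, is zero-point energy and thermal enthalpy. For the 22,021 computed steps of whatever class in which two molecules become one, the largest with 28 non-hydrogen atoms, the corrections centre on a median of +18.1 kcal/mol, with four in five between +16.1 kcal/mol and +19.7 kcal/mol; for a similar step of a class not counted here: add 18.1 kcal/mol to its electronic reaction energy; margin 2.0 kcal/mol. That count is mostly of cycloadditions, though, and a whole class of any kind can lie outside its margin, often at about 15 kcal/mol. In this class by itself 76 steps are counted: a median correction of +15.9 kcal/mol, with four in five from +15.0 kcal/mol to +17.3 kcal/mol; this step's own correction lies over that range. On a further step of the class the estimate of the reaction energy in free energy is its electronic reaction energy plus 15.9 kcal/mol, give or take 1.4 kcal/mol, that range's farthest reach from its median; neither margin says how accurate a reaction energy is at this level: each measures the spread of the correction. Here the rule by the count of molecules yields -31.4 kcal/mol and the calculation -32.0 kcal/mol: a gap of 0.6 kcal/mol, inside that rule's margin of 2.0 kcal/mol. By the class's rule the estimate is -49.5 kcal/mol plus 15.9 kcal/mol, or -33.6 kcal/mol: a gap of 1.6 kcal/mol to the computed -32.0 kcal/mol, outside that rule's margin of 1.4 kcal/mol; here the coarser rule comes nearer.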